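`c1ccc(C[C@H:7]([C:2]#[CH:1])[O:8][CH:4]=[CH2:9])cc1`

Before any number is trusted, what has to happen to the bonds? C9-C1 forms and O8-C7 breaks. The remaining changes can be read off the drawn structures. C4-O8 rises to a double bond. C7-C2 rises to a double bond. C9-C4 drops to a single bond. C2-C1, a triple bond in the reactant, becomes a double bond of the allene. The whole step is `c1ccc(C[C@H:7]([C:2]#[CH:1])[O:8][CH:4]=[CH2:9])cc1>>c1ccc(C[CH:7]=[C:2]=[CH:1][CH2:9][CH:4]=[O:8])cc1`.

The reactant `[CH:1]#[C:2][C@@H:7](Cc1ccccc1)[O:8][CH:4]=[CH2:9]` carries a terminal alkyne and a vinyl ether oxygen on the same carbon, C7, which also bears the benzyl group. The product `[O:8]=[CH:4][CH2:9][CH:1]=[C:2]=[CH:7]Cc1ccccc1` is an aldehyde joined through the methylene C9 to an allene. At the saddle point the reacting atoms form a ring of six atoms: C1, C2, C7, O8, C4 and C9.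

The saddle point and the minima on both sides were optimised at B3LYP-D3(BJ)/def2-SVP; the other levels are single points on those geometries. What must be settled before an energy is quoted? The convention: unless something else is named, an energy here is an electronic energy at B3LYP-D3(BJ)/def2-SVP in the gas phase, and a barrier is counted from the reactant at its lowest located minimum.

How high is the barrier, and what does the number do when the level is exchanged? Which way does each exchange go, and by how much?

Keep the functional and exchange the basis set: going from B3LYP-D3(BJ)/def2-SVP to B3LYP-D3(BJ)/6-31G(d)//B3LYP-D3(BJ)/def2-SVP, in electronic energy in the gas phase, lowers the barrier, counted from the reactant at its lowest located minimum, by 2.0 kcal/mol. Keep the basis set and exchange the functional: going from B3LYP-D3(BJ)/def2-SVP to ωB97X-D/def2-SVP//B3LYP-D3(BJ)/def2-SVP, in electronic energy in the gas phase, raises the barrier, counted from the reactant at its lowest located minimum, by 5.8 kcal/mol.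

With the shifts in hand, what are the barriers themselves? At the geometry's own level the calculation finds a barrier of 25.0 kcal/mol in electronic energy above the reactant at its lowest located minimum at B3LYP-D3(BJ)/def2-SVP in the gas phase. The single points with the other basis set yield a barrier of 23.0 kcal/mol in electronic energy above the reactant at its lowest located minimum at B3LYP-D3(BJ)/6-31G(d)//B3LYP-D3(BJ)/def2-SVP in the gas phase. The third level returns a barrier of 30.8 kcal/mol in electronic energy above the reactant at its lowest located minimum at ωB97X-D/def2-SVP//B3LYP-D3(BJ)/def2-SVP in the gas phase.

What does the product side say, taken in the same order of levels? The geometry's own level has a -25.2 kcal/mol reaction energy in electronic energy between the separate, relaxed molecules of the two sides at B3LYP-D3(BJ)/def2-SVP in the gas phase. Next stands a -26.9 kcal/mol reaction energy in electronic energy between the separate, relaxed molecules of the two sides at B3LYP-D3(BJ)/6-31G(d)//B3LYP-D3(BJ)/def2-SVP in the gas phase. The remaining entry is a -25.6 kcal/mol reaction energy in electronic energy between the separate, relaxed molecules of the two sides at ωB97X-D/def2-SVP//B3LYP-D3(BJ)/def2-SVP in the gas phase.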